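Start with the groups in `C/[N+:4]([O-:7])=[CH:1]/c1ccccc1Cl.C[C:3](C)=[S:2]>>C[N:4]1[O:7][C:3](C)(C)[S:2][C@@H:1]1c1ccccc1Cl`: C1 carries one hydrogen and a phenyl ring with chlorine on the ring position next to the point of attachment, N4 carries a methyl group and O7, and C3 carries two methyl groups. As drawn, from left to right, this step is a 1,3-dipolar cycloaddition of a nitrone to a thiocarbonyl group. The left side has two molecules. The nitrone group is open-chain, with a double bond C1-N4, a formal plus charge on N4 and a formal minus charge on O7. The thiocarbonyl partner is the sulfur analogue of acetone, with a double bond S2-C3 and no formal charges. The right side has one molecule, `C[N:4]1[O:7][C:3](C)(C)[S:2][C@@H:1]1c1ccccc1Cl`, with no formal charges and a ring of five atoms that holds one nitrogen, one oxygen, one sulfur and two carbons. Two bonds form: C1-S2 and O7-C3. C1-N4 drops to a single bond, and S2-C3 drops to a single bond. No bond between two atoms is gone outright. In the product, nitrogen has three single bonds, to C1, O7 and its methyl group. C1 carries hydrogen, the chlorinated ring, N4 and S2: four different groups, and the drawing fixes one configuration there. C3 carries S2, O7 and the two methyl groups, with no hydrogen, and its two identical methyl groups mean it is no stereocentre. The energies are electronic, in the gas phase; reaction energies are differences between the separate, relaxed molecules of the two sides; the two levels differ in how the energy is computed, not in the structures: the geometries are those of B3LYP-D3(BJ)/def2-SVP. For this step the calculation gives a reaction energy of -11.5 kcal/mol at B3LYP/def2-SVP and of -22.6 kcal/mol at B3LYP-D3(BJ)/def2-SVP: a shift of -11.1 kcal/mol. For this class (48 counted steps), the median shift is -7.9 kcal/mol and eight of ten fall between -10.7 kcal/mol and -6.5 kcal/mol; this step, one of those counted, lies under that span. For a further step of this class, take 7.9 kcal/mol off its reaction energy at B3LYP/def2-SVP to estimate the one at B3LYP-D3(BJ)/def2-SVP, allowing 2.8 kcal/mol (how far that span reaches from its median); what the margin covers is the shift's spread among the counted steps, not the error of either level. On this step: -11.5 kcal/mol less 7.9 kcal/mol gives -19.4 kcal/mol, where B3LYP-D3(BJ)/def2-SVP gives -22.6 kcal/mol, a gap of 3.2 kcal/mol, outside the margin; if the 7.9 kcal/mol is left out, the gap comes to 11.1 kcal/mol.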